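`Fc1ccccc1[C@@H:7]1[CH:1]=[CH:3][CH2:8]1`

A: Both reactions start from a cyclobutene and end in an open-chain diene. In each of them C7-C8 breaks, C7-C1 rises to a double bond, C3-C8 rises to a double bond, and C1-C3 drops to a single bond. The labelled step for one member reads `Fc1ccccc1[C@@H:7]1[CH:1]=[CH:3][CH2:8]1>>Fc1ccccc1/[CH:7]=[CH:1]/[CH:3]=[CH2:8]`, and the ring atoms carry the same labels in the other.

B: Then where do the two differ?

A: In one group, the one on C7. In `Fc1ccccc1[C@@H]1C=CC1` a 2-fluorophenyl group stands there, bonded through a ring carbon, with the fluorine on the neighbouring ring carbon. In `C1=C[C@H](Cc2ccccc2)C1` a benzyl group stands there, bonded through its methylene carbon.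

B: C7 is a reacting atom, then: the group sits directly on a carbon whose ring bond breaks. What happens to the barrier when one group replaces the other, and in which direction?

A: Let us fix the terms: the level is ωB97M-V/def2-TZVP//B3LYP-D3(BJ)/def2-SVP in the gas phase and the energies are given in electronic energy, unless something else is named; a barrier is counted from the reactant at its lowest located minimum. In the calculation, from the benzyl member to the 2-fluorophenyl member the barrier in electronic energy above the reactant at its lowest located minimum at ωB97M-V/def2-TZVP//B3LYP-D3(BJ)/def2-SVP in the gas phase goes down by 4.3 kcal/mol, from 35.7 kcal/mol to 31.4 kcal/mol.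

B: Now the transition states. The bond orders are of Wiberg's kind, in the IAO basis, at B3LYP-D3(BJ)/def2-SVP. The bond to ask about is C7-C8, the one that breaks at the carbon carrying the group. What share of its change has it made in each member?

A: Set side by side, the share of its change in bond order that C7-C8 has made at the transition state of the benzyl member, 43%, and that at the transition state of the 2-fluorophenyl member, 45%, are about the same.

B: And where on the path does each transition state stand?

A: By the computed bond orders, the transition state is central in both members.

B: Where does the step end? In `[CH2:8]=[CH:3]/[CH:1]=[CH:7]/c1ccccc1F` the new C7-C1 double bond stands directly on the fluorinated ring. In `C=C/C=C/Cc1ccccc1` a methylene group lies between that double bond and the ring. What energy separates each product from its reactant?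

A: For the two sides of the step, the calculation finds that the reaction energy in electronic energy between the separate, relaxed molecules of the two sides at ωB97M-V/def2-TZVP//B3LYP-D3(BJ)/def2-SVP in the gas phase for the benzyl member, -9.8 kcal/mol, is higher than that for the 2-fluorophenyl member, -11.4 kcal/mol.

B: One more look at the barriers. What do they come to at the level used for the geometries?

A: There the computed picture is this pair: the barrier in electronic energy above the reactant at its lowest located minimum at B3LYP-D3(BJ)/def2-SVP in the gas phase for the benzyl member, 33.4 kcal/mol, is higher than that for the 2-fluorophenyl member, 27.4 kcal/mol.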